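`C[C:3]1=[C:1](F)[CH2:9][C:2](=[O:8])[CH2:7]1>>C[C:3]([C:1](F)=[CH2:9])=[CH2:7].[C-:2]#[O+:8]`

`C[C:3]1=[C:1](C2CCCC2)[CH2:9][C:2](=[O:8])[CH2:7]1>>C[C:3]([C:1](C1CCCC1)=[CH2:9])=[CH2:7].[C-:2]#[O+:8]`

The pair shown is made of two reactions of a single class: each time, from left to right as drawn, a cheletropic loss of carbon monoxide from a cyclic ketone to a diene.

Both reactions begin with a five-membered cyclic ketone that has one double bond in the ring and a methyl group on one carbon of that double bond. In the fluoro member and the cyclopentyl member alike, the ring runs from C1 through C9, C2, C7 and C3 back to C1, with O8 on C2, the ring double bond at C1-C3 and the methyl group on C3. The right-hand side of each reaction holds two separate molecules: an open-chain diene, and carbon monoxide made up of C2 and O8. C9-C2 and C7-C2 are gone. C9-C1 and C3-C7, single bonds on the left-hand side, are double bonds on the right-hand side, while C1-C3 drops to a single bond between them. C2-O8, a double bond on the left-hand side, is drawn as a triple bond with formal charges on the right-hand side. The one group that changes is the substituent on C1: a fluorine atom in the fluoro member, a cyclopentyl ring in the cyclopentyl member. On the left-hand side it stands on C1, an atom whose bonds change, next to C9, which is bonded to C2. On the right-hand side it stands on the same atom, now an inner carbon of the diene.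

A reaction energy is, for both members, the difference between the separate, relaxed molecules of the two sides, left-hand side subtracted from right-hand side; the four reaction energies are computed at B3LYP-D3(BJ)/def2-SVP for the gas phase; reaction energies are ranked with their signs, the more negative being the lower, and not ranked at 1.0 kcal/mol or less apart; structures are not part of the comparison: reactants and products are those of B3LYP-D3(BJ)/def2-SVP, and so are the harmonic frequencies; in the free energies the temperature is 298.15 K and each molecule is an ideal gas at 1 atm; where one molecule becomes two, vibration is traded for the free motion of a further molecule, and the entropy so gained puts the reaction energy in free energy below the electronic one.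

Taken in electronic energy, the reaction energy is 28.2 kcal/mol in the fluoro member's case and 32.9 kcal/mol in the cyclopentyl member's: the fluoro member is lower in reaction energy by 4.7 kcal/mol.

For the reaction energy in free energy the calculation returns 13.9 kcal/mol for the fluoro member and 19.6 kcal/mol for the cyclopentyl member; the difference comes to 5.7 kcal/mol, and the lower value belongs to the fluoro member.

Subtracting the fluoro member's reaction energy from the cyclopentyl member's gives the energy of a formal exchange: the cyclopentyl member's reaction forwards, the fluoro member's backwards.

From electronic energy to free energy, -14.3 kcal/mol is the shift of the fluoro member's reaction energy and -13.3 kcal/mol that of the cyclopentyl member's; the difference between the two changes by 1.0 kcal/mol, from +4.7 kcal/mol to +5.7 kcal/mol.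

For 320 counted pairs from 264 reactions of the class, this change of the kind of energy shifts a reaction energy by 14.8 kcal/mol and the difference within a pair by 0.3 kcal/mol, median sizes; in eight pairs out of ten the difference changes by at most 0.7 kcal/mol; of 192 pairs with a lower member in electronic energy, that member is still the lower in free energy in 163, the other one in none, and the call is too close in 29; this pair was itself counted for the class.

For a pair of the class that was not counted, the difference in electronic energy serves as the estimate in free energy, to within 0.7 kcal/mol eight times out of ten; the lower member stays the lower in 163 of 192 pairs that can be ranked; single reaction energies are shifted at least twice as much, 14.8 kcal/mol against 0.3 kcal/mol in the median; the accuracy of the harmonic treatment is not what these counts test.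

For this pair the rule is off by 1.0 kcal/mol, a miss outside the 0.7 kcal/mol that covers eight pairs in ten; the ranking is the same both times: the fluoro member lies lower in electronic energy and in free energy.

How often such an estimate holds was counted on some computed cases of the class; for further cases it may hold less often.

On the same geometries the more reliable ωB97M-V/def2-TZVP gives electronic reaction energies of +23.1 kcal/mol for the fluoro member and +27.4 kcal/mol for the cyclopentyl member.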